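Start with what sits on the reacting atoms. In `[CH2:3]=[N+:7](C)[N-:1]C(C)=O` the nitrogen N1 carries an acetyl group and its neighbour N7 carries a methyl group, while C3 is a methylene end joined to N7 by a double bond. N1 has a formal negative charge and N7 a formal positive one. The partner `[CH:2]#[C:9]C` is a terminal alkyne: C9 bears the methyl group and C2 bears a hydrogen. The two ends of the first molecule that must find new partners are N1 and C3. The two alkyne carbons can meet them in two ways.

One path runs `CC(=O)[N-:1][N+:7](C)=[CH2:3].C[C:9]#[CH:2]>>CC(=O)[N:1]1[N:7](C)[CH2:3][CH:2]=[C:9]1C`. In it C3-C2 forms and N1-C9 forms, which puts the methyl-bearing carbon on nitrogen. This is the path called substituted carbon at nitrogen, and its product is `CC(=O)N1C(C)=CCN1C`. The other path runs `CC(=O)[N-:1][N+:7](C)=[CH2:3].C[C:9]#[CH:2]>>CC(=O)[N:1]1[N:7](C)[CH2:3][C:9](C)=[CH:2]1`. Here C3-C9 forms and N1-C2 forms, which puts the methyl-bearing carbon on the old methylene carbon. This is the path called substituted carbon at carbon, and its product is `CC(=O)[N:1]1[CH:2]=[C:9](C)[CH2:3][N:7]1C`. Both products are five-membered rings with two adjacent nitrogens and one double bond in the ring. On both paths C3-N7 drops to a single bond, and the triple bond of the alkyne ends as a double bond.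

What would a chemist guess from these drawings alone? The forecaster reasoned from the polarity of each end. The forecaster reasoned that the acetyl group on N1 would pull electron density off the nitrogen and leave the electrophilic character on C3. It reasoned that the methyl group on C9 would push density toward C2 and make the terminal carbon the nucleophilic end. The forecaster expected that C2 would pair with C3 and that C9 would close onto N1. It judged, probably mistakenly, that the methyl group would find a relatively open site beside the acylated N1 and that the bond from C9 to C3 would have less room next to the methylated N7; in fact both ends lie next to N7, and the methylene C3 is the less substituted one. The forecaster expected that the path with the substituted carbon at nitrogen would have the lower barrier. It reasoned that a methyl group would polarise the alkyne only weakly and that this would limit the gap between the two paths.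

The level is ωB97M-V/def2-TZVP//B3LYP-D3(BJ)/def2-SVP in the gas phase and the energies are given in electronic energy, unless something else is named; a barrier is counted from the separated molecules. On the ordering of the two paths, the blind forecast that the substituted carbon at nitrogen path would have the lower barrier does not hold: the barrier in electronic energy above the separated molecules at ωB97M-V/def2-TZVP//B3LYP-D3(BJ)/def2-SVP in the gas phase on the substituted carbon at nitrogen path, 14.0 kcal/mol, is higher than that on the substituted carbon at carbon path, 12.6 kcal/mol. As for the size of the gap, the blind forecast of 2.0 kcal/mol for the gap by which the substituted carbon at nitrogen path would lie below the other, both barriers taken in electronic energy above the separated molecules at ωB97M-V/def2-TZVP//B3LYP-D3(BJ)/def2-SVP in the gas phase, came out 3.4 kcal/mol too large. The barrier in electronic energy above the separated molecules at ωB97M-V/def2-TZVP//B3LYP-D3(BJ)/def2-SVP in the gas phase of the substituted carbon at carbon path lies 1.4 kcal/mol below that of the substituted carbon at nitrogen path, and the substituted carbon at carbon path is favoured over the substituted carbon at nitrogen path, of the paths computed.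

The next thing to read is the geometry at the top of each climb, where the new bonds are still being made. Bond orders are Wiberg bond orders in the IAO basis, at B3LYP-D3(BJ)/def2-SVP. The optimised structure on one path has C3-C2 at 2.15 Å and N1-C9 at 2.45 Å at the transition state of the substituted carbon at nitrogen path, and it comes with a synchronicity of 0.73 at the transition state of the substituted carbon at nitrogen path. The optimised structure on the other path has C3-C9 at 2.18 Å and N1-C2 at 2.36 Å at the transition state of the substituted carbon at carbon path, and it comes with a synchronicity of 0.78 at the transition state of the substituted carbon at carbon path. How far have the forming bonds come on each? The mean share of their change in bond order that the two forming bonds have made at the transition state of the substituted carbon at nitrogen path, 26%, and that at the transition state of the substituted carbon at carbon path, 27%, are about the same. The transition state is early in both paths.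

The two ring products can be set side by side as well. The reaction energy in electronic energy between the separate, relaxed molecules of the two sides at ωB97M-V/def2-TZVP//B3LYP-D3(BJ)/def2-SVP in the gas phase on the substituted carbon at nitrogen path, -62.7 kcal/mol, and that on the substituted carbon at carbon path, -61.9 kcal/mol, are about the same. A second set of barriers comes from the method used for the geometries, and there the barrier in electronic energy above the separated molecules at B3LYP-D3(BJ)/def2-SVP in the gas phase on the substituted carbon at nitrogen path, 8.8 kcal/mol, and that on the substituted carbon at carbon path, 8.7 kcal/mol, are about the same.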